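The bonds to be made and broken in this step are read from the labelled reaction `CO[C:6](=[O:4])[N-:7][N+:3]#[C:9]c1ccc(C(F)(F)F)cc1>>CO[c:6]1[o:4][c:9](-c2ccc(C(F)(F)F)cc2)[n:3][n:7]1`. The step drawn here, read from left to right, is a ring closure of an N-acyl nitrile imine to a 1,3,4-oxadiazole. The ring closes through the carbonyl oxygen of the alkoxycarbonyl group on nitrogen, not through that group's alkoxy oxygen. The reactant is an open chain in which the carbonyl carbon C6 is joined to N7, N7 to N3, and N3 to C9. C6 carries the methoxy group and the carbonyl oxygen O4, and C9 carries a phenyl ring with a trifluoromethyl group in the para position. N7 bears the formal negative charge and N3 the formal positive charge. C9-O4 is the one new bond, and it joins the two ends of this chain, O4 and C9. No bond of the reactant is broken. In the reactant O4 has one neighbour, C6, and in the product it has two, C6 and C9. C9 has two neighbours in the reactant, N3 and the attached carbon of the phenyl ring, and gains O4 as a third. The other changes are changes of bond multiplicity, read on a Kekulé drawing of the product. C6-O4 drops to a single bond. N7-C6 rises to a double bond. C9-N3 is drawn triple in the reactant and double in the product. The product as drawn carries no formal charge on any atom. Its ring has five atoms, three of them heteroatoms: O4, N3 and N7. The structures are the gas-phase ones throughout, and a solvent model is laid on them in single-point calculations; the level is B3LYP-D3(BJ)/def2-SVP throughout, and the kind of energy is electronic; each barrier stands above the reactant at its lowest located minimum. This step's barrier is 9.2 kcal/mol in the gas phase and 10.7 kcal/mol in a conductor-like polarizable continuum model of toluene, and the shift is +1.5 kcal/mol. Across the 134 steps counted in this class, the shift of the barrier has +0.8 kcal/mol as its median and +0.3 kcal/mol to +1.0 kcal/mol as the span of eight in ten; this step is one of the counted; it lies above that span. Turning to a further step of this class, the barrier in the gas phase plus 0.8 kcal/mol serves as the estimate of the one in the conductor-like model of toluene, in most cases within 0.5 kcal/mol, the farthest that the span runs from its median; what the margin covers is the shift's spread among the counted steps, not a model's error; at 0.5 kcal/mol the margin is over half of the median's 0.8 kcal/mol: the rule says which way the barrier shifts rather than how far. With this step's own numbers the rule reads 9.2 kcal/mol plus 0.8 kcal/mol, or 10.0 kcal/mol; computed in the conductor-like model of toluene, the barrier is 10.7 kcal/mol, a distance of 0.7 kcal/mol, outside the margin; the barrier in the gas phase, left as it is, lies 1.5 kcal/mol from the value computed in the conductor-like model of toluene.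

How often such an estimate holds was counted on some computed cases of the class; for further cases it may hold less often.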